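Start with the bonds that have to be made and broken, and read them off the labels in this reaction: `O=C[C:4]1=[CH:2][CH:10]=[CH:1][CH2:6][S:8](=O)(=O)[CH2:7]1>>O=C[C:4](/[CH:2]=[CH:10]\[CH:1]=[CH2:6])=[CH2:7].O=[S:8]=O`. As drawn, from left to right, this step is a cheletropic loss of sulfur dioxide from a 2,7-dihydrothiepine 1,1-dioxide to a hexa-1,3,5-triene whose middle double bond is cis along the chain.

Which bonds go? Two break, C6-S8 and C7-S8, and both belong to the sulfur atom S8. And which bonds are made between atoms that start apart? None: every carbon-carbon link of the triene already stands in the reactant. Count the reactant's ring with me: S8, C6, C1, C10, C2, C4, C7, and back to S8. That gives you seven ring atoms, six of them carbon and one sulfur. Cut the two bonds at S8 and the ring is open. The sulfur leaves with its two oxygens, and one molecule has become two: the triene `C=C/C=C\C(=C)C=O` and sulfur dioxide, `O=S=O`.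

What happens along the carbon chain? Walk it from one end to the other. The reactant has two carbon-carbon double bonds, C2-C4 and C1-C10, and the triene has three. C1-C10 drops to a single bond, and C2-C4 drops to a single bond. C6-C1 rises to a double bond, C10-C2 rises to a double bond, and C4-C7 rises to a double bond. The chain of the triene runs C7, C4, C2, C10, C1, C6, with C7 and C6 as its two methylene ends.

Now, what does this step carry at its reacting atoms? S8 bears two doubly bonded oxygens. C6 and C7 are both methylene carbons, each with two hydrogens. Their neighbours are where the two sides of the sulfur differ. C6 is bonded to C1, which carries one hydrogen. C7 is bonded to C4, which carries no hydrogen and bears the formyl group. That formyl group is the one substituent on the carbon skeleton, and it stays on C4 from the reactant to the triene. C2 and C10, the pair in the middle of the chain, carry one hydrogen each.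

Counted from the minimum at the reactant end of the path, the energies are electronic, at B3LYP-D3(BJ)/def2-SVP in the gas phase; how far a bond has come is measured by the share made of its change in Wiberg bond order from end to end of the path. This step's barrier is 20.1 kcal/mol and its reaction energy +12.1 kcal/mol. The saddle point has C6-S8 at 2.45 Å (bond order 0.23) and C7-S8 at 2.33 Å (bond order 0.29). 66%: so far, on the mean, the two breaking bonds have come at the saddle point; over 106 steps of the class, computed alike, the median is 64%, and the middle eight tenths run from 59% to 67%: this step lies at the upper edge of that span, within a point of its end. Cut in two at their median reaction energy, +12.3 kcal/mol, these steps part so: the less uphill half has its saddle points at a median of 63%, the other half at 65%: 2 points apart, the less uphill half the less far along, but step by step the tie is weak (a correlation of +0.47 between reaction energy and progress; under +0.50): in this class the two halves do not part clearly; this step is of the less uphill half. Its class beside two others computed alike, in the order of their median reaction energies; each gives that median and the median of how far the bonds have come at the saddle points: 372 steps of the kind a retro-Diels-Alder loss of carbon dioxide from the bicyclic adduct of a 2-pyrone and an alkyne: -53.4 kcal/mol, 39%; 507 steps of the kind a 1,3-dipolar cycloaddition of an azide to an alkene: -20.3 kcal/mol, 35%; this step's own class, 106 steps: +12.3 kcal/mol, 64%. A next step of this step's class has 5 points to allow for around the class's median: eight of ten or more of its steps keep within that. With the geometries unchanged, a better level, ωB97M-V/def2-TZVP, gives this step a barrier of 36.1 kcal/mol and a reaction energy of +22.4 kcal/mol. At ωB97M-V/def2-TZVP the median reaction energy for this step's class would be about +22 kcal/mol in place of +12.3 kcal/mol.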